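In `[CH2:6]=[S+:3][O-:1]` the sulfur S3 carries a formal positive charge and stands between two reacting ends: the methylene end C6 and the oxygen O1, which carries a formal negative charge. In `OC[C:7]#[CH:9]` the triple bond joins C7, which bears the hydroxymethyl group, to the terminal carbon C9, which bears a hydrogen. The whole change as drawn is `[CH2:6]=[S+:3][O-:1].OC[C:7]#[CH:9]>>OC[C:7]1=[CH:9][O:1][S:3][CH2:6]1`.

The step drawn here, read from left to right, is a 1,3-dipolar cycloaddition of a sulfine (a thiocarbonyl oxide) to an alkyne.

Reading the drawn product, two bonds form, C6-C7 and O1-C9, and they close a ring of five atoms: C7, C9, O1, S3 and C6. C6-S3 drops to a single bond. C7-C9, a triple bond in the alkyne, is drawn as a double bond in the ring, and the hydroxymethyl group remains on C7.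

How high is the saddle point between these two ends of the step? And how far does the figure quoted for it depend on the level of theory at which the energy is evaluated?

Energies are given in electronic energy at ωB97M-V/def2-TZVP//B3LYP-D3(BJ)/def2-SVP in the gas phase and a barrier is counted from the separated molecules, unless something else is named. On this convention, the calculation arrives at a barrier of 21.8 kcal/mol in electronic energy above the separated molecules at ωB97M-V/def2-TZVP//B3LYP-D3(BJ)/def2-SVP in the gas phase.

That figure is one of several that can be quoted for one and the same saddle point, with every atom left where it stands. Level after level on the same structures (the saddle point and the minima on both sides, from B3LYP-D3(BJ)/def2-SVP), the barrier in electronic energy above the separated molecules in the gas phase reads 11.7 kcal/mol at B3LYP-D3(BJ)/def2-SVP, 14.6 kcal/mol at M06-2X/6-31G(d), 16.5 kcal/mol at ωB97X-D/def2-SVP and 21.8 kcal/mol at ωB97M-V/def2-TZVP. Taking the geometry's own level as the reference, in electronic energy in the gas phase, the change from B3LYP-D3(BJ)/def2-SVP to M06-2X/6-31G(d)//B3LYP-D3(BJ)/def2-SVP raises the barrier, counted from the separated molecules, by 2.9 kcal/mol. With the same reference, in electronic energy in the gas phase, the change from B3LYP-D3(BJ)/def2-SVP to ωB97X-D/def2-SVP//B3LYP-D3(BJ)/def2-SVP raises the barrier, counted from the separated molecules, by 4.8 kcal/mol.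

What remains is where the step leads, the ring of `OCC1=COSC1`. The step has a reaction energy of -47.9 kcal/mol in electronic energy between the minima at the two ends of the path at ωB97M-V/def2-TZVP//B3LYP-D3(BJ)/def2-SVP in the gas phase. It also has a reaction energy of -59.2 kcal/mol in electronic energy between the minima at the two ends of the path at B3LYP-D3(BJ)/def2-SVP in the gas phase.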